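Note to self on this one. The forecaster had the structures, the bonds that change and what was being asked, and it had no number from the calculation. The step as drawn:

`c1(cc(O)c(cc1)O)C[C@@H](OC(/C=C/c1[c:5]2[CH:1][C@@H](c3ccc(c(c3)O)O)Oc2c(O)cc1)=O)C(OC)=O.[CH:8](C#N)=[CH2:3]>>c1(O)ccc([C@@H]2[C@H:1]([c:5]3c(c(ccc3/C=C/C(=O)O[C@H](Cc3cc(O)c(cc3)O)C(OC)=O)O)O2)[CH2:3][CH:8]C#N)cc1O`

As drawn, the step is an attack of a carbon radical on an alkene bearing an acceptor group.

Reading the drawing: the substrate has a five-membered ring holding one oxygen, and C1, the radical carbon, belongs to that ring. C1 is joined to the aromatic ring carbon C5, and its other neighbour in the ring bears a dihydroxyphenyl group. The unsaturated ester side chain stands on the aromatic carbon next to C5. In the acrylonitrile, C3 is the methylene end and C8 bears the cyano group. C1-C3 forms, and C3-C8 drops to a single bond. In the product the radical stands on C8.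

The forecaster reasoned that the spin on C1 was spread into the aromatic ring through C5 and further along the side chain. It thought that the ring oxygen and the free hydroxyl group would add some electron donation. Much of this stabilisation should be lost as C1 became saturated, so the addition should be only modestly exothermic and the barrier should exceed that of a simple alkyl radical. The forecaster judged the radical nucleophilic and expected polar effects to help somewhat. It assumed that some contacts between the partners would have to be given up. The forecaster reasoned that the translational entropy cost was paid before the climb, so the free energy barrier should sit close to the electronic one, plus a small penalty from stiffening modes. For the geometry, a stabilised radical should give a somewhat later transition state than a reactive alkyl radical, with the forming bond expected to stay long.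

Energies and structures rest on OrbMol v2 (a neural network potential).

For the energies, values are gas-phase free energy (298 K and 1 atm, low modes treated after Grimme), counted from the two partners' complex.

The calculation puts this step at a 16.5 kcal/mol barrier. The blind forecast of 14.0 kcal/mol for the barrier proved 2.5 kcal/mol too low. The start is one located arrangement of the partners, in one conformer, which need not be the lowest.

For the step as a whole there is a reaction energy that comes to -7.2 kcal/mol between the path's two minima.

Now the geometry, alkene side: the optimised structures have a C3-C8 distance of 1.33 Å at the path's start, C3-C8 measuring 1.37 Å at the transition state and C3-C8 measuring 1.49 Å in the path's last minimum.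

On the radical side there is C5-C1 measuring 1.38 Å at the path's reactant end, C5-C1 measuring 1.43 Å at the transition state and C5-C1 measuring 1.51 Å in the path's last minimum.

The new bond comes with a C1-C3 distance of 1.53 Å at the product end of the path and C1-C3 measuring 2.15 Å at the saddle point. The guess of 2.27 Å for C1-C3 ended up 0.12 Å too long. The potential stands in for ωB97M-V in def2-TZVPD. The drawing leaves out a hydrogen bond from a hydroxyl hydrogen of the substrate to a nitrile nitrogen of the acrylonitrile, present at all three points.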